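The two reactions share one skeleton. In the methyl member, `CC(C[CH:2](C)C)[C:1](N)=[O:9]>>CC1C[C:2](C)(C)[C:1]1(N)[OH:9]`, the reactant is `CC(C)CC(C)C(N)=O`; in the hydrogen member, `CC(C[CH2:2]C)[C:1](N)=[O:9]>>CC1C[CH:2](C)[C:1]1(N)[OH:9]`, it is `C[CH2:2]CC(C)[C:1](N)=[O:9]`. In both, C1 is the carbonyl carbon of a primary amide and bears the amino group and O9. C2 is joined to C1 through a methylene group and a methyl-bearing carbon, and it carries the hydrogen H2. Between reactant and product C2-C1 forms, O9-H2 forms, C2-H2 breaks, and C1-O9 drops to a single bond. The product holds a ring of four carbon atoms, and the reacting atoms C1, C2, H2 and O9 themselves make up a ring of four atoms at the saddle point. The one change sits directly on a reacting atom. Besides H2 and the chain, C2 bears two methyl groups in the methyl member, and one methyl group and one hydrogen in the hydrogen member.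

From the structures alone, the forecaster reasoned that two effects would oppose each other. A tertiary bond from carbon to hydrogen should be weaker, and the added methyl group was expected to help bring the two carbon atoms together. Against this, the forecaster argued that the new bond would join two fully substituted carbons inside a small ring, and that the cost of this packing would be felt at the transition state. The forecaster judged that the second effect should outweigh the first, and it expected the difference to be moderate.

For the energies a convention is needed: barriers are counted from the reactant as the data set optimised it on its own; unless something else is named they are given in electronic energy, in the gas phase, at B3LYP-D3/TZVP. The energies are the RGD1 data set's own, at B3LYP-D3/TZVP; the set assigned each saddle point to its reaction with a trained classifier and reports no path followed from any of them at a DFT level; bond orders and charges are ours, at B3LYP-D3(BJ)/def2-SVP on the data set's geometries. On which member has the barrier of which height: the blind forecast that the hydrogen member would have the lower barrier does not hold: the barrier in electronic energy at B3LYP-D3/TZVP in the gas phase (above the reactant as the data set optimised it on its own) for the hydrogen member, 91.0 kcal/mol, is higher than that for the methyl member, 89.9 kcal/mol. The calculation gives the difference directly: the barrier in electronic energy at B3LYP-D3/TZVP in the gas phase (above the reactant as the data set optimised it on its own) of the methyl member lies 1.1 kcal/mol below that of the hydrogen member. On the size of the gap: the blind forecast of 3.0 kcal/mol for the gap by which the hydrogen member would lie below the other, both barriers taken in electronic energy at B3LYP-D3/TZVP in the gas phase (above the reactant as the data set optimised it on its own), came out 4.1 kcal/mol too large.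

The transition states are then set side by side; by bond order is meant the Wiberg bond order in the IAO basis, by charge the IAO charge, at B3LYP-D3(BJ)/def2-SVP on the data set's geometries. The varied group stands on C2, and the bonds to ask about are those that C2 makes and gives up. For the methyl member the calculation gives two facts: at the transition state of the methyl member, C2-H2 is further along than C2-C1, and at the transition state of the methyl member, C2-C1 is less advanced than O9-H2. For the hydrogen member, C2-H2 is further along than C2-C1 at the transition state of the hydrogen member, and at the transition state of the hydrogen member, O9-H2 is further along than C2-C1. On the position of the saddle point between the two sides, the transition state is central in both members. Across the quantities available for both, the two members are about the same in the share of its change in bond order that C2-C1 has made, the share of its change in bond order that O9-H2 has made, the share of its change in bond order that C2-H2 has made, the charge on H2, the charge on O9 and the charge on C1, all at the transition state. The atom that carries the varied group stands apart: the charge on C2 at the transition state of the methyl member, -0.29 e, is more positive than that at the transition state of the hydrogen member, -0.47 e. As for the product side of the step, the reaction energy in electronic energy at B3LYP-D3/TZVP in the gas phase (between the molecules of the two sides, each as the data set optimised it on its own) for the hydrogen member, 33.0 kcal/mol, is higher than that for the methyl member, 31.8 kcal/mol.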